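For later me: start with what hangs on the reacting atoms in the drawing: `CCc1cc[c:8](-[c:9]2[n:7][o:2][c:4](=O)[o:5]2)cc1>>CCc1cc[c:8]([N:7]=[C:9]=[O:5])cc1.O=[C:4]=[O:2]`. The step drawn here, read from left to right, is a loss of carbon dioxide from a dioxazolone to an isocyanate (the Lossen type).

The reactant is an aryl ring joined by a single bond to a five-membered heterocycle holding two carbons, one nitrogen and two oxygens. The aryl ring carries an ethyl group para to C8, and C8 is the aryl carbon bonded to C9. C9 is the heterocycle carbon that bears this aryl group, and its ring neighbours are N7 and O5. N7 carries no substituent and is bonded to O2 on its other side. O2 and O5 are both bonded to C4. C4 also carries an exocyclic carbonyl oxygen; that oxygen has no label, and it stays on C4 on both sides of the arrow. The ethyl group and the remaining aryl carbons have no bond that changes.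

Now the bond changes. Three bonds break: C8-C9, N7-O2 and C4-O5. One bond forms: C8-N7. The aryl group is therefore on nitrogen on the right-hand side, and it has lost its link to carbon C9. N7 and C9 stay bonded to each other, and O5 stays on C9. C9-O5 rises to a double bond, and O2-C4 rises to a double bond as well.

What is new on the right: one molecule has become two, and the heterocycle is gone. The isocyanate has the aryl group on N7, and N7, C9 and O5 now form a chain of two cumulated double bonds. C4 is now the carbon of carbon dioxide, double-bonded to O2 and to the unlabelled oxygen.

Counted from the reactant at its lowest located minimum; in this class one molecule passes through the saddle point; all at B3LYP-D3(BJ)/def2-SVP, geometries and harmonic frequencies too, as an ideal gas at 298.15 K and 1 atm. Added here are the changes in zero-point energy and thermal enthalpy and the entropy term, which is minus the temperature times the change in entropy. This reaction's barrier: 42.0 kcal/mol in electronic energy, 37.0 kcal/mol in free energy; the correction is -5.0 kcal/mol. By itself the entropy term is -2.5 kcal/mol: on one molecule's way to the saddle point, translation and nearly all rotation stay as they were. Over 233 counted reactions of the class: a median of -4.2 kcal/mol, -4.8 kcal/mol to -3.7 kcal/mol for four in five; here it lies under that range. For a further reaction of the class: its electronic barrier less 4.2 kcal/mol, margin 0.6 kcal/mol: enough in at least four of five counted reactions. For this reaction the median correction gives 37.8 kcal/mol, the computed barrier 37.0 kcal/mol: a gap of 0.8 kcal/mol, outside the margin.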